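Which bonds have to be made and broken in `C[CH2:5][C@H:7](CC=O)[N+:6](C)(C)[O-:9]>>C/[CH:5]=[CH:7]/CC=O.C[N:6](C)[OH:9]`? As drawn, from left to right, this step is a Cope elimination. H5-O9 forms, while H5-C5 and C7-N6 break.

What is the molecule on the left? It is an amine oxide, and its charges are formal ones: N6 is positive and O9, bonded to N6 alone, is negative. N6 also carries two methyl groups, and its fourth bond joins it to C7. C7 is a stereocentre with one hydrogen, and it is bonded to C5 and to a methylene group that bears the aldehyde group. C5 is a methylene carbon between C7 and a methyl group, and H5 is one of its two hydrogens.

What stands on the right? There are two neutral molecules. One is an unsaturated aldehyde, in which C5-C7 rises to a double bond. That double bond is drawn trans, with the methyl group on C5 and the methylene group on C7, and the stereocentre at C7 is gone. The other is dimethylhydroxylamine. H5 passes from C5 to O9. O9 is now a hydroxyl oxygen on a neutral N6.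

The two levels differ in how the energy is computed, not in the structures: the geometries are those of B3LYP-D3(BJ)/def2-SVP; the energies are electronic, in the gas phase; a reaction energy is the difference between the separate, relaxed molecules of the two sides. At B3LYP/def2-SVP this step's reaction energy is -3.4 kcal/mol; at B3LYP-D3(BJ)/def2-SVP it is 6.5 kcal/mol, a shift of +9.9 kcal/mol; the reaction energy's sign turns between the two levels. Within the class, over 81 counted steps, the same change of level shifts the reaction energy by +8.3 kcal/mol in the median, by +6.8 kcal/mol to +10.5 kcal/mol in eight of ten; this step is among those counted and lies inside that span. On a further step of the class, the reaction energy at B3LYP-D3(BJ)/def2-SVP is estimated as the one at B3LYP/def2-SVP plus 8.3 kcal/mol, usually to within 2.2 kcal/mol, as far as that span reaches from the median; the margin tells how well the one level can stand in for the other in this class, not how accurate either is. For this step the rule yields -3.4 kcal/mol plus 8.3 kcal/mol, that is 4.9 kcal/mol, where B3LYP-D3(BJ)/def2-SVP gives 6.5 kcal/mol, 1.6 kcal/mol away, inside the margin; without the median shift the two values lie 9.9 kcal/mol apart.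

How often such an estimate holds was counted on some computed cases of the class; for further cases it may hold less often.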